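The bonds to be made in `COC[N:1]=[N+:2]=[N-:5].COB(OC)/[CH:9]=[CH:7]/C>>COC[N:1]1[N:2]=[N:5][C@@H:9](B(OC)OC)[C@@H:7]1C` are N1-C7 and N5-C9, and in that drawing no bond comes apart completely. C7-C9 drops to a single bond, and N1-N2 drops to a single bond as well. N2-N5 stands in the product as the one drawn double bond of the ring.

Now read the two partners in turn. The azide `COC[N:1]=[N+:2]=[N-:5]` carries its methoxymethyl group on N1, and N5 is the bare terminal nitrogen. The alkene `C/[CH:7]=[CH:9]/B(OC)OC` has two different ends: C7 carries the methyl group, and C9 carries the boron with its two methoxy groups. Neither the methoxymethyl group nor the methoxy groups on boron take part in the drawn bond changes.

Either end of the alkene can meet either end of the azide. The second way of pairing them is `COC[N:1]=[N+:2]=[N-:5].COB(OC)/[CH:9]=[CH:7]/C>>COC[N:1]1[N:2]=[N:5][C@H:7](C)[C@H:9]1B(OC)OC`, where the new bonds are N1-C9 and N5-C7. Each product holds a five-membered ring of N1, N2, N5, C7 and C9, and the two products differ in which carbon stands on N1. So the fork has two names: the methyl-bearing carbon at substituted nitrogen path, with C7 on N1, and the methyl-bearing carbon at terminal nitrogen path, with C7 on N5.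

Three things are open for anyone planning this ring closure. How far have the new bonds come at each transition state? How high is each barrier, counted from the same two separated molecules? And do the two transition states differ in how they are built, or in their height alone?

On both paths the reacting atoms form a ring of five atoms at the transition state. Bond orders are Wiberg bond orders in the IAO basis, at B3LYP-D3(BJ)/def2-SVP.

Take the path with C7 on N1. N1-C7 has covered 37% of the way to its product bond order at the transition state of the methyl-bearing carbon at substituted nitrogen path, and N5-C9 has covered 33% of the way to its product bond order. Set against each other, at the transition state of the methyl-bearing carbon at substituted nitrogen path, N1-C7 and N5-C9 are about equally far along.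

Now the other pairing, with C7 on N5. N1-C9 has covered 31% of the way to its product bond order at the transition state of the methyl-bearing carbon at terminal nitrogen path, and N5-C7 has covered 40% of the way to its product bond order.

With both structures in view, how high does each pass stand? The setting, unless another is named: electronic energy, ωB97M-V/def2-TZVP//B3LYP-D3(BJ)/def2-SVP, the gas phase, with a barrier measured from the separated molecules. Reading the two paths against each other, from the methyl-bearing carbon at terminal nitrogen path to the methyl-bearing carbon at substituted nitrogen path the barrier in electronic energy above the separated molecules at ωB97M-V/def2-TZVP//B3LYP-D3(BJ)/def2-SVP in the gas phase goes down by 4.1 kcal/mol, from 19.0 kcal/mol to 14.9 kcal/mol. On those barriers, the methyl-bearing carbon at substituted nitrogen path is favoured over the methyl-bearing carbon at terminal nitrogen path, of the paths computed.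

What sets the two transition states apart? Start with how far each has travelled overall. The mean share of their change in bond order that the two forming bonds have made at the transition state of the methyl-bearing carbon at terminal nitrogen path, 36%, and that at the transition state of the methyl-bearing carbon at substituted nitrogen path, 35%, are about the same. And where does each stand on the road from the starting molecules to the ring? The transition state is early in both paths.

How evenly is the work shared between the two new bonds in each structure? The synchronicity at the transition state of the methyl-bearing carbon at terminal nitrogen path, 0.87, is smaller than that at the transition state of the methyl-bearing carbon at substituted nitrogen path, 0.95.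

Then the two ring products, each set against the starting molecules. The reaction energy in electronic energy between the separate, relaxed molecules of the two sides at ωB97M-V/def2-TZVP//B3LYP-D3(BJ)/def2-SVP in the gas phase on the methyl-bearing carbon at terminal nitrogen path, -31.2 kcal/mol, and that on the methyl-bearing carbon at substituted nitrogen path, -31.2 kcal/mol, are about the same.

For a last look at the pair of barriers, turn to the calculation that supplied the geometries, where the barrier in electronic energy above the separated molecules at B3LYP-D3(BJ)/def2-SVP in the gas phase on the methyl-bearing carbon at substituted nitrogen path, 7.9 kcal/mol, is lower than that on the methyl-bearing carbon at terminal nitrogen path, 11.6 kcal/mol.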